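The bonds to make in `[CH:5]#[N+:6][CH2-:1].C[C:9](C)=[CH2:2]>>C[C:9]1(C)[CH:5]=[N:6][CH2:1][CH2:2]1` are two, the new bond C5-C9 and the new bond C1-C2, and C9-C2 drops to a single bond. As drawn, from left to right, this step is a 1,3-dipolar cycloaddition of a nitrile ylide to an alkene. In the nitrile ylide, C5 carries one hydrogen and a triple bond to N6, N6 carries the formal positive charge, and C1 is a methylene end with the formal negative charge. In the alkene, C9 bears two methyl groups and C2 is a methylene end. The product has a new five-membered ring and no formal charges. In it, C5 keeps its hydrogen and has a double bond to the ring nitrogen, C9 bears both methyl groups between two ring bonds, and C1 and C2 are neighbouring ring methylene groups. Geometries from B3LYP-D3(BJ)/def2-SVP; on them electronic energies in the gas phase, barriers from the separated molecules. From M06-2X/def2-TZVP to ωB97M-V/def2-TZVP this step's barrier goes from 10.8 kcal/mol to 10.5 kcal/mol: by -0.3 kcal/mol. The class's own record, 105 steps computed alike: a median move of -0.2 kcal/mol, eight of ten from -0.5 kcal/mol to +0.1 kcal/mol: this step lies inside that span. A small median move, -0.2 kcal/mol: the allowance is what to mind; for a next step of this class computed alike, add the class's median to its barrier at M06-2X/def2-TZVP and allow 0.3 kcal/mol either way for the barrier at ωB97M-V/def2-TZVP: it held in eight of ten or more of these steps. Left as it stands, this step's 10.8 kcal/mol at M06-2X/def2-TZVP lies 0.3 kcal/mol from its barrier at ωB97M-V/def2-TZVP; the sum with the median, 10.6 kcal/mol, is 0.1 kcal/mol off, within the allowance. The 105 steps counted include this step.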